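`CC[N:6]=[N+:8]=[N-:7].Fc1cc(F)cc([C:1]#[CH:4])c1>>CC[n:6]1[n:8][n:7][c:1](-c2cc(F)cc(F)c2)[cH:4]1`

`CC[N:6]=[N+:8]=[N-:7].c1coc([C:1]#[CH:4])n1>>CC[n:6]1[n:8][n:7][c:1](-c2ncco2)[cH:4]1`

Taken from left to right as drawn, the one reaction is a 1,3-dipolar cycloaddition of an azide to an alkyne and so is the other.

Both reactions start from the same ethyl azide, a chain of three nitrogen atoms, N6, N8 and N7, with the ethyl group on N6, and from a terminal alkyne whose triple bond joins C1 to C4, with hydrogen on C4. On the left-hand side of each reaction stand these two separate molecules; on the right-hand side stands one molecule, a five-membered ring of N6, N8, N7, C1 and C4. Two bonds form in both reactions: N6-C4 and N7-C1. The nitrogen bearing the ethyl group is now joined to the carbon bearing hydrogen, and the opposite end of the nitrogen chain to the carbon bearing the varied group. The triple bond between C1 and C4 is gone from the right-hand side, as are the two double bonds of the azide chain and the formal charges on N8 and N7; ring bonds link those atom pairs. The one group that is changed stands on C1, an atom whose bonds change, on both sides. In the 3,5-difluorophenyl member it is a six-membered carbon ring with two fluorine atoms; in the oxazol-2-yl member it is a five-membered ring holding oxygen and nitrogen, attached through the carbon between them. On the right-hand side, C1 carries this group and has N7 and C4 as ring neighbours.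

Which member has the lower, that is the more negative, reaction energy is said only for differences above 1.0 kcal/mol; the four reaction energies are electronic energies, computed for the gas phase; structures are not part of the comparison: reactants and products are those optimised at B3LYP-D3(BJ)/def2-SVP for both levels; for both members the reaction energy is taken between the separate, relaxed molecules of the two sides, right-hand side less left-hand side. At B3LYP-D3(BJ)/def2-SVP, -77.0 kcal/mol is computed as the reaction energy of the 3,5-difluorophenyl member, -78.4 kcal/mol as that of the oxazol-2-yl member; the two differ by 1.4 kcal/mol, with the oxazol-2-yl member the lower. At ωB97M-V/def2-TZVP the 3,5-difluorophenyl member shows a reaction energy of -77.1 kcal/mol, the oxazol-2-yl member one of -79.4 kcal/mol, so that the oxazol-2-yl member lies 2.3 kcal/mol lower. On paper, the oxazol-2-yl member's reaction forwards and the 3,5-difluorophenyl member's backwards add up to an exchange, whose energy is the oxazol-2-yl member's reaction energy less the 3,5-difluorophenyl member's. The 3,5-difluorophenyl member's reaction energy shifts by -0.1 kcal/mol between B3LYP-D3(BJ)/def2-SVP and ωB97M-V/def2-TZVP; the oxazol-2-yl member's shifts by -1.0 kcal/mol; the difference between the two changes by 0.9 kcal/mol, from -1.4 kcal/mol to -2.3 kcal/mol. The count for this class covers 420 pairs built from 327 reactions: a reaction energy shifts by 0.6 kcal/mol in the median, a difference by 0.4 kcal/mol (sizes only); eight in ten differences change by 0.8 kcal/mol at most; for the 264 pairs that can be ranked at B3LYP-D3(BJ)/def2-SVP, the ranking at ωB97M-V/def2-TZVP is the same in 237, reversed in none and too close to call in 27; that count includes this pair. In the case of one more pair from this class, the difference at B3LYP-D3(BJ)/def2-SVP serves as the estimate at ωB97M-V/def2-TZVP, to within 0.8 kcal/mol eight times out of ten; in 237 of the 264 ranked pairs the lower member stays the same; the 0.4 kcal/mol of a difference compares with 0.6 kcal/mol for a reaction energy on its own: larger, though not double; what is measured is the change of level, not the error of either level. For this pair the rule is off by 0.9 kcal/mol, a miss outside the 0.8 kcal/mol that covers eight pairs in ten; and the oxazol-2-yl member keeps the lower reaction energy from B3LYP-D3(BJ)/def2-SVP to ωB97M-V/def2-TZVP.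

How often such an estimate holds was counted on some computed cases of the class; for further cases it may hold less often.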